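The bonds to make and break are what I look for first when I draw this one out: `C/[N:7]=[N+:9](\C)[N-:1]c1ccccc1F.C[C:4]#[CH:6]>>C[N:7]1[N:9](C)[N:1](c2ccccc2F)[CH:6]=[C:4]1C`. The step drawn here, read from left to right, is a 1,3-dipolar cycloaddition of an azimine to an alkyne.

Two new bonds form, N7-C4 and N1-C6, and no bond breaks outright: the two molecules stay whole and join end to end. I go through the partners one at a time. One partner is `C/[N:7]=[N+:9](\C)[N-:1]c1ccccc1F`. Its backbone is a chain of three nitrogens, N7, N9 and N1. N7 carries a methyl group and is doubly bonded to N9. N9, the middle nitrogen, carries a second methyl group and the formal positive charge. N1 carries the formal negative charge and an aryl group: a benzene ring with a fluorine on the ring carbon next to the one bonded to N1. The other partner is propyne, `C[C:4]#[CH:6]`. Its triple bond runs between C4 and C6. C4 is the internal alkyne carbon and carries a methyl group; C6 is the terminal carbon and carries one hydrogen.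

Now join them as the labels say. N7, the methyl-bearing end of the nitrogen chain, forms its new bond to C4, the methyl-bearing alkyne carbon. N1, the aryl-bearing end, forms its new bond to C6, the carbon with the hydrogen. N7-N9 drops to a single bond, and C4-C6 drops from a triple to a double bond. The result is `C[N:7]1[N:9](C)[N:1](c2ccccc2F)[CH:6]=[C:4]1C`. Read around the drawn product, the ring has five members: N7, N9, N1, C6 and C4, with three nitrogens in a row and two carbons joined by a double bond. Each nitrogen in it carries one group outside the ring: methyl on N7, methyl on N9, the aryl group on N1. C4 keeps its methyl group and C6 its hydrogen. The product as drawn carries no formal charges.

At the saddle point the reacting atoms form a ring of five atoms. How far have the two new bonds come at that point, and where does that put this step among its relatives?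

At B3LYP-D3(BJ)/def2-SVP in the gas phase: electronic energies, counted from the complex of the two partners; a bond's progress is the share made of its change in Wiberg bond order between the path's two ends. The barrier comes to 19.5 kcal/mol, the reaction energy to -42.8 kcal/mol. The saddle point in numbers: N7-C4 2.12 Å (bond order 0.36) and N1-C6 2.16 Å (bond order 0.33). 33%: so far, on the mean, the two forming bonds have come at the saddle point; over 158 steps of the class, computed alike, the median is 30%, and the middle eight tenths run from 28% to 32%: this step lies at the upper edge of that span, within a point of its end. Halved at the median of their reaction energies, -51.5 kcal/mol, these steps show a median of 29% at the saddle points of the more downhill half and of 30% in the other half: within a point of each other: in this class the two halves do not part; this step is of the less downhill half. Three classes, computed alike and ordered by their median reaction energies, each with that median and, behind it, the median of how far the bonds have come at its saddle points: this step's class, 158 steps: -51.5 kcal/mol, 30%; a six-electron ring closure of a dienylketene to a cyclohexa-2,4-dienone, 94 steps: -28.2 kcal/mol, 28%; a loss of dihydrogen from a five-membered ring (a 1,4-elimination across the ring), 128 steps: +10.1 kcal/mol, 47%. Within 2 points of the median of this step's class: there lie eight of ten or more of its steps, and so much a next step of the class has to allow for.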